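Let us read the groups first. In `CC(=O)[CH:5]=[N+:7]=[N-:4]` the carbon C5 carries an acetyl group and one hydrogen, and it is joined to N7, with N4 at the end of the chain. In `C[C:1](C1CCC1)=[CH2:3]` the carbon C1 carries a methyl group and a cyclobutyl ring, while C3 is a methylene end. On the other side of the arrow we draw `CC(=O)[C@H:5]1[N:7]=[N:4][CH2:3][C@@:1]1(C)C1CCC1`.

The step drawn here, read from left to right, is a 1,3-dipolar cycloaddition of a diazo compound to an alkene.

C5-C1 and N4-C3 are the new bonds, and they close a ring of five atoms. C5-N7 drops to a single bond, and C1-C3 drops to a single bond.

What might we anticipate from these structures? The forecaster reasoned that the acetyl group on C5 would pull electron density out of the dipole. The forecaster reasoned that closing a bond at C1, with its methyl and cyclobutyl groups, should push the barrier up. For the overall energy, trading two pi bonds for two sigma bonds should make the step run downhill. The forecaster expected the acetyl group to lose its conjugation with the dipole. It also expected the new ring to cost some energy.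

Now we want numbers. The setting, unless another is named: electronic energy, ωB97M-V/def2-TZVP//B3LYP-D3(BJ)/def2-SVP, the gas phase, with a barrier measured from the separated molecules.

The calculation arrives at a barrier that comes to 21.3 kcal/mol in electronic energy above the separated molecules at ωB97M-V/def2-TZVP//B3LYP-D3(BJ)/def2-SVP in the gas phase. The blind forecast of 22.0 kcal/mol for the barrier in electronic energy above the separated molecules at ωB97M-V/def2-TZVP//B3LYP-D3(BJ)/def2-SVP in the gas phase came out 0.7 kcal/mol too high, which counts as a hit.

Let us walk through the kinds of energy, starting from that bare electronic value. Zero-point energy comes in next, and here we have a barrier that comes to 22.8 kcal/mol in electronic energy with zero-point energy above the separated molecules at ωB97M-V/def2-TZVP//B3LYP-D3(BJ)/def2-SVP in the gas phase. Enthalpy brings us a barrier that comes to 22.1 kcal/mol in enthalpy above the separated molecules at ωB97M-V/def2-TZVP//B3LYP-D3(BJ)/def2-SVP in the gas phase. Passing to free energy, we reach a barrier that comes to 36.2 kcal/mol in free energy (harmonic, 1 atm) above the separated molecules at ωB97M-V/def2-TZVP//B3LYP-D3(BJ)/def2-SVP in the gas phase. Treating the low modes separately, we arrive at a barrier that comes to 36.8 kcal/mol in free energy (low modes after Grimme, 1 atm) above the separated molecules at ωB97M-V/def2-TZVP//B3LYP-D3(BJ)/def2-SVP in the gas phase.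

The standard state of a free energy for dissolved molecules is the agreed reference concentration at which each species is counted, whereas a gas is counted at a reference pressure. Moving to the molar reference, we write down a barrier that comes to 34.3 kcal/mol in free energy (harmonic, 1 M) above the separated molecules at ωB97M-V/def2-TZVP//B3LYP-D3(BJ)/def2-SVP in the gas phase. With the low-mode treatment as well, the board shows a barrier that comes to 34.9 kcal/mol in free energy (low modes after Grimme, 1 M) above the separated molecules at ωB97M-V/def2-TZVP//B3LYP-D3(BJ)/def2-SVP in the gas phase.

Next we hold the structures and change the functional. Keeping the structures of the saddle point and of the minima on both sides as B3LYP-D3(BJ)/def2-SVP gave them, the barrier in electronic energy above the separated molecules in the gas phase is 16.6 kcal/mol at B3LYP-D3(BJ)/def2-SVP, 23.4 kcal/mol at M06-2X/def2-TZVP, 19.3 kcal/mol at PBE0-D3(BJ)/def2-TZVP, 23.4 kcal/mol at ωB97X-D/def2-TZVP and 21.3 kcal/mol at ωB97M-V/def2-TZVP. Measured against the geometry's own level, going from B3LYP-D3(BJ)/def2-SVP to M06-2X/def2-TZVP//B3LYP-D3(BJ)/def2-SVP, in electronic energy in the gas phase, raises the barrier, counted from the separated molecules, by 6.8 kcal/mol. In the same comparison, going from B3LYP-D3(BJ)/def2-SVP to PBE0-D3(BJ)/def2-TZVP//B3LYP-D3(BJ)/def2-SVP, in electronic energy in the gas phase, raises the barrier, counted from the separated molecules, by 2.7 kcal/mol. Finally for this set, going from B3LYP-D3(BJ)/def2-SVP to ωB97X-D/def2-TZVP//B3LYP-D3(BJ)/def2-SVP, in electronic energy in the gas phase, raises the barrier, counted from the separated molecules, by 6.8 kcal/mol.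

Last come the continuum models, and going from the gas phase to a conductor-like polarizable continuum model of acetonitrile at B3LYP-D3(BJ)/def2-SVP, in electronic energy, raises the barrier, counted from the separated molecules, by 1.7 kcal/mol. The second model of that solvent tells us that going from the gas phase to the SMD (solvation model based on density) continuum model of acetonitrile at B3LYP-D3(BJ)/def2-SVP, in electronic energy, raises the barrier, counted from the separated molecules, by 1.3 kcal/mol. Turning to the other solvent, going from the gas phase to a conductor-like polarizable continuum model of toluene at B3LYP-D3(BJ)/def2-SVP, in electronic energy, moves the barrier, counted from the separated molecules, by 0.9 kcal/mol: the two values count as about the same. To close this set, going from the gas phase to the SMD (solvation model based on density) continuum model of toluene at B3LYP-D3(BJ)/def2-SVP, in electronic energy, raises the barrier, counted from the separated molecules, by 1.1 kcal/mol.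

Now for where the step leads. We reach a reaction energy of -17.2 kcal/mol in electronic energy between the minima at the two ends of the path at B3LYP-D3(BJ)/def2-SVP in the gas phase. The calculation has a reaction energy of -24.7 kcal/mol in electronic energy between the minima at the two ends of the path at ωB97M-V/def2-TZVP//B3LYP-D3(BJ)/def2-SVP in the gas phase. We also find a reaction energy of -30.6 kcal/mol in electronic energy between the separate, relaxed molecules of the two sides at ωB97M-V/def2-TZVP//B3LYP-D3(BJ)/def2-SVP in the gas phase. The blind forecast of -31.0 kcal/mol for the reaction energy in electronic energy between the separate, relaxed molecules of the two sides at ωB97M-V/def2-TZVP//B3LYP-D3(BJ)/def2-SVP in the gas phase came out 0.4 kcal/mol too low, which counts as a hit.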